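`C[C:3](C)=[CH:9]OC(F)(F)F.C[C:1](=[O:10])[O:2][OH:8]`

The question is how high the barrier of this step stands at each of several levels of theory applied to one set of optimised structures.

In the alkene, C3 carries two methyl groups, and its double-bond partner C9 carries one hydrogen and a trifluoromethoxy group. In the other molecule, O8 carries H8 and is bonded to O2. O2 sits on C1, which also bears a methyl group and the carbonyl oxygen O10. The reaction as drawn is `C[C:3](C)=[CH:9]OC(F)(F)F.C[C:1](=[O:10])[O:2][OH:8]>>C[C:3]1(C)[C@H:9](OC(F)(F)F)[O:8]1.C[C:1]([OH:10])=[O:2]`.

As drawn, from left to right, this step is an epoxidation of an alkene by a peracid (the Prilezhaev reaction).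

The drawing shows three bonds forming and two breaking. C3-O8 and C9-O8 form, and O8 closes a three-membered ring in the drawn product. O8-O2 and O8-H8 break, while H8-O10 forms. C3-C9 drops to a single bond, C1-O10 drops to a single bond, and O2-C1 rises to a double bond.

How high is the saddle point of this change, and what does each level say of it? The saddle point and the minima on both sides were optimised at B3LYP-D3(BJ)/def2-SVP, and every other level is a single point on those geometries.

The level here is B3LYP-D3(BJ)/def2-SVP in the gas phase and the kind of energy electronic energy, save where another is named; a barrier is measured from the separated molecules. The optimised structures have a barrier of 10.4 kcal/mol at B3LYP-D3(BJ)/def2-SVP in the gas phase, in electronic energy, above the separated molecules. Between the two sides of the step lies a -52.6 kcal/mol reaction energy at B3LYP-D3(BJ)/def2-SVP in the gas phase, in electronic energy, between the separate, relaxed molecules of the two sides.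

What part does the dispersion term play in the barrier? At B3LYP-D3(BJ)/def2-SVP, in electronic energy, the D3(BJ) dispersion term lowers the barrier, counted from the separated molecules, by 5.4 kcal/mol. The plain functional, with the term removed, comes next, and it has a barrier of 15.8 kcal/mol at B3LYP/def2-SVP//B3LYP-D3(BJ)/def2-SVP in the gas phase, in electronic energy, above the separated molecules. For the two sides it gives a -52.5 kcal/mol reaction energy at B3LYP/def2-SVP//B3LYP-D3(BJ)/def2-SVP in the gas phase, in electronic energy, between the separate, relaxed molecules of the two sides.

The next functional keeps the same basis set and again carries the dispersion term. Here the calculation has a barrier of 14.1 kcal/mol at PBE0-D3(BJ)/def2-SVP//B3LYP-D3(BJ)/def2-SVP in the gas phase, in electronic energy, above the separated molecules. From B3LYP-D3(BJ)/def2-SVP to PBE0-D3(BJ)/def2-SVP//B3LYP-D3(BJ)/def2-SVP the barrier, counted from the separated molecules, rises by 3.7 kcal/mol; both barriers are in electronic energy in the gas phase. The two sides stand apart by a -57.8 kcal/mol reaction energy at PBE0-D3(BJ)/def2-SVP//B3LYP-D3(BJ)/def2-SVP in the gas phase, in electronic energy, between the separate, relaxed molecules of the two sides.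

What does a change of basis set alone do to that functional's number? The answer is a barrier of 16.6 kcal/mol at PBE0-D3(BJ)/def2-TZVP//B3LYP-D3(BJ)/def2-SVP in the gas phase, in electronic energy, above the separated molecules. From B3LYP-D3(BJ)/def2-SVP to PBE0-D3(BJ)/def2-TZVP//B3LYP-D3(BJ)/def2-SVP the barrier, counted from the separated molecules, rises by 6.2 kcal/mol; both barriers are in electronic energy in the gas phase. For the two sides there stands a -54.7 kcal/mol reaction energy at PBE0-D3(BJ)/def2-TZVP//B3LYP-D3(BJ)/def2-SVP in the gas phase, in electronic energy, between the separate, relaxed molecules of the two sides.

Two further functionals remain, each with a basis set of its own. The first of them yields a barrier of 22.8 kcal/mol at ωB97X-D/def2-TZVP//B3LYP-D3(BJ)/def2-SVP in the gas phase, in electronic energy, above the separated molecules. From B3LYP-D3(BJ)/def2-SVP to ωB97X-D/def2-TZVP//B3LYP-D3(BJ)/def2-SVP the barrier, counted from the separated molecules, rises by 12.4 kcal/mol; both barriers are in electronic energy in the gas phase. Its figure for the two sides is a -55.4 kcal/mol reaction energy at ωB97X-D/def2-TZVP//B3LYP-D3(BJ)/def2-SVP in the gas phase, in electronic energy, between the separate, relaxed molecules of the two sides.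

The last one yields a barrier of 24.4 kcal/mol at M06-2X/6-311+G(d,p)//B3LYP-D3(BJ)/def2-SVP in the gas phase, in electronic energy, above the separated molecules. Its figure for the two sides is a -59.5 kcal/mol reaction energy at M06-2X/6-311+G(d,p)//B3LYP-D3(BJ)/def2-SVP in the gas phase, in electronic energy, between the separate, relaxed molecules of the two sides. From B3LYP-D3(BJ)/def2-SVP to M06-2X/6-311+G(d,p)//B3LYP-D3(BJ)/def2-SVP the barrier, counted from the separated molecules, rises by 14.0 kcal/mol; both barriers are in electronic energy in the gas phase.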